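A: Take the reactant as drawn, `[H]/N=[C:5]1/[CH2:9][C:3]1(NO)[CH2:6]C`. A three-membered ring holds C5, C9 and C3. C5 carries the imine nitrogen by a double bond. C9 is a plain methylene group. C3 carries the hydroxylamino group and, through C6, the ethyl group.

B: And the product?

A: `[H]/N=[C:5](\[C:3](NO)=[CH2:9])[CH2:6]C`. The ring is gone. C6 sits on the imine carbon, and C9 is a terminal methylene group doubly bonded to the carbon that keeps the hydroxylamino group.

B: So which bonds change?

A: C6-C3 breaks and C5-C9 breaks. C6-C5 forms. C3-C9 rises to a double bond. The reacting atoms C3, C5, C6 and C9 make up a ring of four atoms at the transition state.

B: What would one expect from the drawings alone?

A: A forecaster who saw only the structures reasoned that alkyl groups should migrate reluctantly. It expected the migrating carbon to sit unevenly between the atom it leaves and the atom it joins, so that the breaking bond to C6 would be further along than the forming one. It guessed the old bond to be stretched and expected the new contact to be somewhat longer.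

B: And the height of the barrier?

A: The forecaster thought that both nitrogen groups should help at their carbons. It reasoned that a neutral molecule without strong charge stabilisation should pay dearly for an alkyl shift joined to a ring opening, and it expected a value in the range it associated with rearrangements of methylenecyclopropane type.

B: Then the geometry. What are the three distances at the saddle point?

A: The calculation gives C6-C3 at 2.01 Å and C5-C9 at 2.45 Å and C6-C5 at 2.24 Å at the transition state.

B: How does that sit with the two distances around C6?

A: On the bond to the old carbon: the forecast of 2.05 Å for C6-C3 is 0.04 Å longer than the calculated value and counts as a hit. On the bond to the new carbon: the forecast of 2.20 Å for C6-C5 is 0.04 Å shorter than the calculated value and counts as a hit.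

B: Distances are one measure. How far has each bond changed?

A: A word on terms: by bond order is meant the Wiberg bond order in the IAO basis, by charge the IAO charge, at B3LYP-D3(BJ)/def2-SVP on the data set's geometries. For the ethyl carbon, C6-C3 stands at 56% of its change in bond order at the transition state, and C6-C5 stands at 32% of its change in bond order.

B: So for the pair around C6?

A: On these two bonds: the blind forecast that C6-C3 would be further along than C6-C5 at the transition state holds: at the transition state, C6-C3 is further along than C6-C5.

B: What about the ring bond?

A: Here C5-C9 stands at 74% of its change in bond order at the transition state. Set beside the bond that C6 gives up: at the transition state, C6-C3 is less advanced than C5-C9.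

B: And the bond that gains double-bond character?

A: The calculation gives C3-C9 with a bond order of 1.29 at the transition state.

B: Where does charge collect on the four atoms?

A: The calculation puts -0.57 e on C9 and -0.24 e on C6. The other two atoms carry 0.21 e on C5 and 0.13 e on C3.

B: Which side does the saddle point look like, overall?

A: As an average, the three forming and breaking bonds have made 54% of their change in bond order on average, and the saddle point is central.

B: Now the energies. Under which convention?

A: For the energies, what follows is electronic energy at B3LYP-D3/TZVP in the gas phase wherever nothing else is named, with each barrier counted from the reactant as the data set optimised it on its own. The RGD1 data set reports no path followed from this saddle point at a DFT level; it assigned the saddle point to this reaction with a trained classifier; the energies, at B3LYP-D3/TZVP, are the set's own, and the bond orders and charges are ours, at B3LYP-D3(BJ)/def2-SVP on the set's geometries. The data set lists this step in the opposite direction: the side told here as the reactant is the one that it lists as the product, and the barrier told here is counted from the data set's own energies of the saddle point and of that side.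

B: How high is the climb?

A: The calculation gives a barrier in electronic energy at B3LYP-D3/TZVP in the gas phase (above the reactant as the data set optimised it on its own) that comes to 77.6 kcal/mol.

B: And the estimate made from the drawings?

A: On the barrier: the blind forecast of 42.0 kcal/mol for the barrier in electronic energy at B3LYP-D3/TZVP in the gas phase (above the reactant as the data set optimised it on its own) lies 35.6 kcal/mol under the calculated value.

B: How do the two sides compare?

A: The calculation gives a reaction energy of -28.0 kcal/mol in electronic energy at B3LYP-D3/TZVP in the gas phase (between the molecules of the two sides, each as the data set optimised it on its own).

B: And the way back?

A: For the back reaction the calculation gives a reverse barrier of 105.6 kcal/mol in electronic energy at B3LYP-D3/TZVP in the gas phase (above the product as the data set optimised it on its own).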